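In `N#CC[C:4]#[N+:1][S-:6].CO[C@H](C)[CH:7]=[O:8]>>CO[C@H](C)[C@H:7]1[C:4](CC#N)=[N:1][S:6][O:8]1`, C4, the carbon end of the nitrile sulfide, carries a methylene group bearing a cyano group, and the aldehyde carbon C7 is bonded to a stereogenic carbon bearing a methoxy group and a methyl group. As drawn, from left to right, this step is a 1,3-dipolar cycloaddition of a nitrile sulfide to a carbonyl group. This way round is one of two ways in which these two partners could add; calculation alone does not settle which way such partners take in an experiment. The nitrile sulfide `N#CC[C:4]#[N+:1][S-:6]` is drawn with a triple bond between C4 and N1, a positive formal charge on N1 and a negative formal charge on the terminal sulfur S6. In the aldehyde `CO[C@H](C)[CH:7]=[O:8]`, C7 bears one hydrogen and a double bond to O8. Two bonds form: C4-C7 links the two carbons, and S6-O8 links the sulfur to the carbonyl oxygen. C7-O8 drops to a single bond, and C4-N1 is drawn as a double bond in the product. That product, `CO[C@H](C)[C@@H:7]1[O:8][S:6][N:1]=[C:4]1CC#N`, is a five-membered ring of C7, C4, N1, S6 and O8, drawn with no formal charges, and its ring carbon C7 is a new stereocentre. Every structure stays as optimised in the gas phase; a solvent model changes the energy alone; each barrier stands above the separated molecules; the level is B3LYP-D3(BJ)/def2-SVP throughout, and the kind of energy is electronic. The barrier of this step is 3.8 kcal/mol in the gas phase, 9.4 kcal/mol in a conductor-like polarizable continuum model of acetonitrile: the change of medium shifts the barrier by +5.6 kcal/mol. Among the steps counted for the class, 49 in all, the same change of medium shifts the barrier by +3.8 kcal/mol in the median, and by +2.1 kcal/mol to +5.4 kcal/mol in eight of ten; this step, itself not counted, lies above that span; most steps with a note of their own were left out of such counts, and so was this one. For a further step that belongs to this class, the estimate of the barrier in the conductor-like model of acetonitrile is the value in the gas phase plus 3.8 kcal/mol, the margin being 1.7 kcal/mol, the farthest that the span runs from its median; what the margin covers is the shift's spread among the counted steps, not a model's error. Carried out on this step, the rule gives 3.8 kcal/mol plus 3.8 kcal/mol, that is 7.6 kcal/mol; in the conductor-like model of acetonitrile the calculation finds 9.4 kcal/mol; the gap, 1.8 kcal/mol, lies outside the margin; the barrier in the gas phase, left as it is, lies 5.6 kcal/mol from the value computed in the conductor-like model of acetonitrile.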